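Start with the bonds to be made in `O=[N+]([O-])/[CH:9]=[CH:5]/[CH:4]=[CH2:1].CCC(=O)[C:3](C)=[CH2:2]>>CCC(=O)[C@@:3]1(C)[C@H:9]([N+](=O)[O-])[CH:5]=[CH:4][CH2:1][CH2:2]1`: C1-C2 and C9-C3 are the new ones. The step drawn here, read from left to right, is a Diels-Alder reaction. Partner A is `[CH2:1]=[CH:4]/[CH:5]=[CH:9]/[N+](=O)[O-]`, which bears C1, C4, C5 and C9, and partner B is `[CH2:2]=[C:3](C)C(=O)CC`, which bears C2 and C3. What else has to change? C1-C4, C5-C9 and C2-C3 each drop to a single bond, and C4-C5 rises to a double bond. The new ring holds six atoms: C3, C9, C5, C4, C1 and C2.

Now look at what sits on the reacting carbons. C1 and C2 are methylene ends. C9 carries the nitro group, and C3 carries a methyl group and the propanoyl group. So C1-C2 joins two carbons with two hydrogens each, and C9-C3 joins two substituted carbons. Does that difference show up at the transition state? Do the two bonds grow in step, or does one run ahead? And which partner hands electrons to which?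

One word on terms: by bond order is meant the Wiberg bond order in the IAO basis, by charge the IAO charge, at B3LYP-D3(BJ)/def2-SVP. Now take the transition state, which is exo. How long are the new bonds there? The optimised structure has C1-C2 at 2.06 Å and C9-C3 at 2.59 Å at the transition state. Compare the finished bonds, with C1-C2 at 1.54 Å at the product end of the path and C9-C3 at 1.56 Å. How far has each bond come? The bond order of C1-C2 at the transition state, 0.46, is larger than that of C9-C3, 0.20. In terms of progress, C1-C2 has made 46% of its change in bond order at the transition state, and C9-C3 has made 21% of its change in bond order. Along the path C1-C2 changes before C9-C3. Is there an intermediate on the way? The path has a single stage. And where does the saddle point lie between reactant and product? The two forming bonds have made 33% of their change in bond order on average at the transition state, and the saddle point is early.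

Back to the electrons, where energies enter the story: the setting, unless another is named: electronic energy, ωB97M-V/def2-TZVP//B3LYP-D3(BJ)/def2-SVP, the gas phase, with a barrier measured from the separated molecules. Which pair of orbitals is the closer one? The gap from the HOMO of partner B to the LUMO of partner A at B3LYP-D3(BJ)/def2-SVP, 3.9 eV, is smaller than the gap from the HOMO of partner A to the LUMO of partner B at B3LYP-D3(BJ)/def2-SVP, 6.1 eV. Does charge really move that way? Partner B has given up 0.04 e of charge at the transition state, and partner A has taken up 0.04 e of charge at the transition state.

What does it cost to bend each partner into its shape at the saddle point? The electronic distortion energy of partner A at B3LYP-D3(BJ)/def2-SVP in the gas phase, 18.0 kcal/mol, is larger than that of partner B, 11.6 kcal/mol.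

So how high is the pass? The calculation gives a barrier that comes to 15.6 kcal/mol in electronic energy above the separated molecules at ωB97M-V/def2-TZVP//B3LYP-D3(BJ)/def2-SVP in the gas phase. And where does the step end? Its end point comes with a -45.7 kcal/mol reaction energy in electronic energy between the separate, relaxed molecules of the two sides at ωB97M-V/def2-TZVP//B3LYP-D3(BJ)/def2-SVP in the gas phase.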